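`N#CC[C:2](CC#N)=[C:6]=O.FC(F)(F)[C:8]#[CH:4]>>N#CC[C:2]1(CC#N)[C:6](=O)[C:8](C(F)(F)F)=[CH:4]1`

`N#CC[C:2](CC#N)=[C:6]=O.CO[C:8]#[CH:4]>>CO[C:8]1=[CH:4][C:2](CC#N)(CC#N)[C:6]1=O`

Read from left to right, both reactions drawn here are of one class: each is a [2+2] cycloaddition of a ketene with an alkyne to a cyclobutenone.

What stays the same in both reactions is the ketene, which carries two cyanomethyl groups on C2; C2 is double-bonded to C6, and C6 is double-bonded to the ketene oxygen. Each cyanomethyl group is a methylene unit bearing a cyano group, and neither group takes part in the bond changes as drawn. The partner in each case is a terminal alkyne, with a triple bond between C8 and C4 and a hydrogen on C4. In both the trifluoromethyl member and the methoxy member, two bonds form: C2-C4 and C6-C8. C2-C6 drops to a single bond, and the triple bond C8-C4 becomes a double bond; no bond breaks as drawn. The one group that is changed sits on C8: the trifluoromethyl member has a trifluoromethyl group there, joined through its carbon, and the methoxy member has a methoxy group, joined through its oxygen. C8 gains a bond, and the group therefore stands directly on a reacting atom. Each product is a cyclobutenone, a four-membered carbocycle holding a ketone and one double bond. Its ring runs C2, C4, C8, C6 and back to C2. In the product, C6 is the carbonyl carbon, C2 is a saturated carbon bearing the cyanomethyl groups, and C4 still carries its hydrogen.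

The numbers compared are barriers at B3LYP-D3(BJ)/def2-SVP in the gas phase; at 1.0 kcal/mol or less a gap counts as too close to call; one set of geometries, from B3LYP-D3(BJ)/def2-SVP, serves both kinds of energy, and the harmonic frequencies come from there too; either member's barrier starts from the separated molecules; a free energy here means 298.15 K and an ideal gas at 1 atm for every molecule; two freely moving molecules have become one body at the saddle point, which trades translation and rotation for vibration, and the free energy counts this trade where the electronic energy does not.

In electronic energy one finds a barrier of 21.4 kcal/mol for the trifluoromethyl member and of 15.1 kcal/mol for the methoxy member; the gap is 6.3 kcal/mol, and the lower barrier is the methoxy member's.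

In free energy the barrier is 33.0 kcal/mol for the trifluoromethyl member and 27.9 kcal/mol for the methoxy member; the methoxy member's is the lower by 5.1 kcal/mol.

The change from electronic energy to free energy moves the trifluoromethyl member's barrier by +11.6 kcal/mol and the methoxy member's by +12.8 kcal/mol: the gap (the methoxy member's barrier less the trifluoromethyl member's) goes from -6.3 kcal/mol to -5.1 kcal/mol and so moves by 1.2 kcal/mol.

Across 66 counted pairs of 59 reactions in this class, 11.6 kcal/mol is the median size of a barrier's move and 1.0 kcal/mol that of a gap's; eight of ten gaps move by 1.9 kcal/mol or less; the order that is called in electronic energy, in 57 pairs, stands in free energy in 51, is turned round in none and is too close to call in 6; this pair is among those counted.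

As for a further pair of this class, take the gap in electronic energy as the estimate of the gap in free energy, usually to within 1.9 kcal/mol; the barriers themselves move at least twice as far: 11.6 kcal/mol in the median against 1.0 kcal/mol; the 1.9 kcal/mol comes from the spread of the gaps' moves and says nothing of the error of the harmonic treatment.

Worked on this pair: a move of 1.2 kcal/mol, within the allowance of 1.9 kcal/mol; the order of the two holds, with the methoxy member the lower in electronic energy as in free energy.

How often such an estimate holds was counted on some computed cases of the class; for further cases it may hold less often.

With the geometries unchanged, a better level, ωB97M-V/def2-TZVP, gives electronic barriers of 29.8 kcal/mol for the trifluoromethyl member and 22.1 kcal/mol for the methoxy member.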